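`C/[N:6]=[C:7](\C)[CH-:1][N+:3]#[C:4]c1ccc(Br)cc1`

On C4 of the reactant sits a para-bromophenyl group, on N6 a methyl group, on C7 another methyl group, and C1 bears one hydrogen: `C/[N:6]=[C:7](\C)[CH-:1][N+:3]#[C:4]c1ccc(Br)cc1>>C[n:6]1[c:7](C)[cH:1][n:3][c:4]1-c1ccc(Br)cc1`. As drawn, from left to right, this step is a ring closure of a C-imidoyl nitrile ylide to an imidazole. The reacting atoms of the reactant form an open chain that runs C4, N3, C1, C7, N6. In that chain, C4-N3 is a triple bond, C1-C7 a single bond and C7-N6 a double bond. N3 bears a formal positive charge and C1 a formal negative charge, and the molecule as a whole is neutral. C4 and N6 are the two ends of the chain, and C4-N6 is the one new bond on the product side. No connection of the reactant is gone. The product carries no formal charges. Its imidazole has a five-membered ring of two nitrogens and three carbons. N6 has three carbon neighbours in the product: its methyl carbon, C7 and C4. C4 stands between the ring nitrogens N3 and N6. C1-C7 rises to a double bond in the ring as drawn, while C4-N3 drops to a double bond and C7-N6 to a single bond in the Kekulé form of the imidazole. All energies are electronic energies in the gas phase; each reaction energy is taken between the reactant and the product, each at its lowest located minimum; both levels are run on one set of geometries, from B3LYP-D3(BJ)/def2-SVP. At B3LYP-D3(BJ)/def2-SVP this step's reaction energy is -60.7 kcal/mol; at ωB97M-V/def2-TZVP it is -67.2 kcal/mol: a shift of -6.5 kcal/mol. Over 43 counted steps of this class, the shift has a median of -6.6 kcal/mol, eight of ten from -7.4 kcal/mol to -6.0 kcal/mol; among those counted, this step lies inside that span. On a further step of the class, the reaction energy at ωB97M-V/def2-TZVP is estimated as the one at B3LYP-D3(BJ)/def2-SVP less 6.6 kcal/mol, give or take 0.8 kcal/mol, as far as that span reaches from the median; it is the shift's spread that the margin measures: how near either level comes to the true value is another matter. For this step the rule yields -60.7 kcal/mol less 6.6 kcal/mol, that is -67.3 kcal/mol, against -67.2 kcal/mol at ωB97M-V/def2-TZVP; the difference, 0.1 kcal/mol, is inside the margin.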